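`Fc1c(F)c(F)c([C:7]2=[CH:9][C@H:2]([SiH3:3])[CH:8]=[CH:1]2)c(F)c1F`

On C2 sit a silyl group and a hydrogen, with C8 and C9 as its ring neighbours; the pentafluorophenyl ring sits on C7, between C9 and C1: `Fc1c(F)c(F)c([C:7]2=[CH:9][C@H:2]([SiH3:3])[CH:8]=[CH:1]2)c(F)c1F>>Fc1c(F)c(F)c([C:7]2=[CH:1][C@@H:8]([SiH3:3])[CH:2]=[CH:9]2)c(F)c1F`. The step drawn here, read from left to right, is a [1,5]-sigmatropic shift of a silyl group around a cyclopentadiene ring.

What is the reactant? It is a cyclopentadiene whose five ring carbons run C7, C9, C2, C8, C1 and back to C7. C7 and C9 share one double bond, C8 and C1 share the other, and C2 is the saturated ring carbon. C9, C8 and C1 carry one hydrogen each. C7 carries the aryl ring, which bears five fluorines. Si3 bears three hydrogens, and its fourth bond goes to C2.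

Which bonds change? Si3-C2 breaks and Si3-C8 forms: the silyl group leaves C2 for its ring neighbour C8. Around the ring, C8-C1 drops to a single bond and C7-C9 drops to a single bond. C2-C9 rises to a double bond and C1-C7 rises to a double bond.

What is new in the product? The product, `Fc1c(F)c(F)c([C:7]2=[CH:1][C@@H:8]([SiH3:3])[CH:2]=[CH:9]2)c(F)c1F`, is again a cyclopentadiene, and now C8 is its saturated ring carbon, bearing the silyl group and a hydrogen, while C2 bears a hydrogen alone. The pentafluorophenyl ring stays on C7. As drawn, C2 is a stereocentre in the reactant, and C8 is one in the product.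

Gas phase, electronic energies, barriers from the reactant at its lowest located minimum; the geometries come from B3LYP-D3(BJ)/def2-SVP. This step's barrier reads 14.4 kcal/mol at B3LYP/def2-SVP and 14.0 kcal/mol at B3LYP-D3(BJ)/def2-SVP, a move by -0.4 kcal/mol. The 212 steps of its class computed alike show -0.4 kcal/mol in the median for that change, eight of ten between -1.1 kcal/mol and +0.4 kcal/mol: this step lies inside that span. Between B3LYP/def2-SVP and B3LYP-D3(BJ)/def2-SVP the class's median move is small, -0.4 kcal/mol: on a next step of this class computed alike it is the allowance that counts: 0.8 kcal/mol around the barrier at B3LYP/def2-SVP with the median added, as in eight of ten or more of these steps. For this step the sum is 14.0 kcal/mol and the barrier at B3LYP-D3(BJ)/def2-SVP 14.0 kcal/mol: 0.0 kcal/mol apart, within the allowance.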